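Student: In `O=[C:1]=[C:7](Cl)Cl.CCCC[C:6]#[CH:3]>>CCCC[C:6]1=[CH:3][C:7](Cl)(Cl)[C:1]1=O`, which bonds change, and what happens to them along the way?

Tutor: Let us begin with the bonds. Two bonds have to form, C7-C3 and C1-C6. Two bonds that are already there change as well: C7-C1 drops to a single bond, and the triple bond C6-C3 becomes a double bond. Counting around the product gives a ring of four atoms.

As drawn, from left to right, this step is a [2+2] cycloaddition of a ketene with an alkyne to a cyclobutenone.

Partner A is `O=[C:1]=[C:7](Cl)Cl`, which bears C1 and C7, and partner B is `[CH:3]#[C:6]CCCC`, which bears C3 and C6. Now look at what sits on those atoms. C1 carries the doubly bonded oxygen, and C7 carries the two chlorine atoms. On the other partner, C6 carries the butyl chain and C3 carries a hydrogen. The drawing joins the oxygen-bearing carbon to the chain-bearing carbon, and the chlorine-bearing carbon to the hydrogen-bearing one.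

That leaves several open questions. Do the two new bonds grow at one pace? Where on the path does the saddle point lie? Which partner gives electrons? And what does the whole step cost?

Take the geometry to start with. The saddle point has a single imaginary frequency of 94i cm-1, and its structure shows C7-C3 at 2.73 Å and C1-C6 at 1.70 Å at the transition state. For comparison, the finished ring has C7-C3 at 1.51 Å at the product end of the path and C1-C6 at 1.50 Å.

Lengths alone leave the progress of each bond open, so we need one more term. For what comes next, by bond order is meant the Wiberg bond order in the IAO basis, by charge the IAO charge, at B3LYP-D3(BJ)/def2-SVP. The two forming bonds show a C7-C3 bond order of 0.17 at the transition state and a C1-C6 bond order of 0.58. Put as progress, C7-C3 has covered 17% of the way to its product bond order, and C1-C6 has covered 58% of the way to its product bond order. So, has one bond come further? Yes: at the transition state, C7-C3 is less advanced than C1-C6.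

The imaginary mode tells the same part of the story in motion, so look at how its stretching is shared out. Here, of the stretching of the two forming bonds in the imaginary mode, C1-C6 makes up 93%.

And the position on the path? The two forming bonds have made 37% of their change in bond order on average at the transition state, and the transition state is early.

Next, the electrons. Which way does charge flow between the two molecules? In the calculation, partner B has given up 0.27 e of charge at the transition state, and partner A has taken up 0.27 e of charge at the transition state. On the orbital side, the gap from the HOMO of partner A to the LUMO of partner B at B3LYP-D3(BJ)/def2-SVP, 7.6 eV, is larger than the gap from the HOMO of partner B to the LUMO of partner A at B3LYP-D3(BJ)/def2-SVP, 4.7 eV.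

Now we can turn to energies. Here is the convention we will use: here the level is ωB97M-V/def2-TZVP//B3LYP-D3(BJ)/def2-SVP in the gas phase, energies are told in electronic energy and a barrier is measured from the complex of the two partners, save where something else is named. How high is the climb? The calculation finds a barrier of 21.7 kcal/mol in electronic energy above the complex of the two partners at ωB97M-V/def2-TZVP//B3LYP-D3(BJ)/def2-SVP in the gas phase.

What does it cost to bend each partner into shape? For this question, the electronic distortion energy of partner A at B3LYP-D3(BJ)/def2-SVP in the gas phase, 30.2 kcal/mol, is larger than that of partner B, 8.0 kcal/mol. Set beside those costs comes an electronic interaction energy of -25.6 kcal/mol between the two distorted partners at the transition state at B3LYP-D3(BJ)/def2-SVP in the gas phase.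

Finally, where does the step end? The path closes with a reaction energy that comes to -53.0 kcal/mol in electronic energy between the minima at the two ends of the path at ωB97M-V/def2-TZVP//B3LYP-D3(BJ)/def2-SVP in the gas phase.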